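I start with the drawing. The trifluoromethoxy member runs as `Cl[C:6]#[N+:4][N-:7]c1ccccc1.FC(F)(F)OC[C:5]#[CH:1]>>FC(F)(F)OC[c:5]1[c:6](Cl)[n:4][n:7](-c2ccccc2)[cH:1]1`. The nitrile imine `Cl[C:6]#[N+:4][N-:7]c1ccccc1` carries chlorine on C6 and a phenyl group on N7. The alkyne `[CH:1]#[C:5]COC(F)(F)F` carries hydrogen on C1 and a methylene group on C5. The trifluoromethoxy group hangs on that methylene carbon. The other member uses `[CH:1]#[C:5]CC(F)(F)F`, with a trifluoromethyl group in the same place. That is the one change. It sits one carbon away from C5, on no atom that gains a bond and on no atom next to C1 or C6. Two bonds form, C6-C5 and N7-C1, and a ring of five atoms closes. No bond of the varied group changes as drawn.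

What should the change do? The forecaster reasoned that both groups would withdraw electrons by induction and that the saturated methylene carbon would damp their influence. The forecaster thought the trifluoromethoxy group would be somewhat the stronger inductive acceptor. It expected the oxygen lone pairs to give a small electrostatic help at the dipole carbon. It also expected those lone pairs to donate weakly through the methylene and push the other way, which was a mistake, since that saturated carbon keeps them out of conjugation with the triple bond. The forecaster concluded that these effects would partly cancel. The forecaster expected the two barriers to be about the same. It guessed a gap in favour of the trifluoromethoxy member.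

The level is ωB97M-V/def2-TZVP//B3LYP-D3(BJ)/def2-SVP in the gas phase and the energies are given in electronic energy, unless something else is named; a barrier is counted from the separated molecules. The blind forecast that the two barriers would come out about the same does not hold: the barrier in electronic energy above the separated molecules at ωB97M-V/def2-TZVP//B3LYP-D3(BJ)/def2-SVP in the gas phase for the trifluoromethoxy member, 3.5 kcal/mol, is lower than that for the trifluoromethyl member, 4.8 kcal/mol. On the size of the gap, the blind forecast of 0.5 kcal/mol for the gap between the two barriers in electronic energy above the separated molecules at ωB97M-V/def2-TZVP//B3LYP-D3(BJ)/def2-SVP in the gas phase came out 0.8 kcal/mol too small. Side by side in the calculation, the barrier in electronic energy above the separated molecules at ωB97M-V/def2-TZVP//B3LYP-D3(BJ)/def2-SVP in the gas phase of the trifluoromethoxy member lies 1.3 kcal/mol below that of the trifluoromethyl member.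

I look at each transition state now. The charges are IAO charges and the bond orders are of Wiberg's kind, in the IAO basis, at B3LYP-D3(BJ)/def2-SVP. The varied group hangs nearest to C5, so I ask about C6-C5 and its partner N7-C1. How do these two bonds stand in the trifluoromethoxy member? At the transition state of the trifluoromethoxy member, C6-C5 and N7-C1 are about equally far along. And in the trifluoromethyl member? C6-C5 and N7-C1 are about equally far along at the transition state of the trifluoromethyl member.

I set the two saddle points against each other, distance by distance and atom by atom. The two members are about the same in the C6-C5 distance, the N7-C1 distance, the charge on C6, the charge on N7, the charge on C5 and the charge on C1, all at the transition state. Where on the path do they stand? The transition state is early in both members.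

Now I go to the end of the step. The trifluoromethoxy member comes to a reaction energy of -119.4 kcal/mol in electronic energy between the separate, relaxed molecules of the two sides at ωB97M-V/def2-TZVP//B3LYP-D3(BJ)/def2-SVP in the gas phase for the trifluoromethoxy member. The trifluoromethyl member comes to a reaction energy of -118.4 kcal/mol in electronic energy between the separate, relaxed molecules of the two sides at ωB97M-V/def2-TZVP//B3LYP-D3(BJ)/def2-SVP in the gas phase for the trifluoromethyl member.

One more question: how far does the gap hang on the method? I take the barriers at the level of the geometries. The barrier in electronic energy above the separated molecules at B3LYP-D3(BJ)/def2-SVP in the gas phase for the trifluoromethoxy member, -0.3 kcal/mol, is lower than that for the trifluoromethyl member, 1.0 kcal/mol.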